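Let us put the step on the board: `C(#N)c1cnc(N(C[CH:5]=[CH2:1])C(=O)N2c3c(CCC2)cc(CN2C(C)(C)CN(C)CC2=O)c(n3)C=O)[c:2]c1OCCOC>>[CH2:1][C@H:5]1CN(C(=O)N2c3nc(C=O)c(cc3CCC2)CN2C(=O)CN(C)CC2(C)C)c2[c:2]1c(OCCOC)c(cn2)C#N`.

Take C2. It is a carbon of the pyridine ring and carries the unpaired electron as drawn. One ring neighbour bears the methoxyethoxy group, and the other bears the nitrogen of the urea. That nitrogen also carries the allyl group: a methylene joined to C5, with C5 double-bonded to the terminal C1. The cyano group sits on the ring carbon next to the one with the alkoxy chain. Between reactant and product, C5-C2 forms and C1-C5 falls to a single bond, and in the product the unpaired electron sits on C1.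

The reaction is a five-membered ring closure by an aryl radical onto an allyl group.

The forecaster reasoned that an aryl radical should be very reactive, with its unpaired electron in an orbital of high s character. It expected a strong new bond between an aromatic and an alkyl carbon, and it expected an early transition state with a small intrinsic barrier. Freezing the rotations of the allyl arm should add an entropic penalty to the free energy barrier. With an early transition state the forming bond should remain long, but the demands of the closing ring should keep it from being extremely long.

How long are the two bonds at the saddle point? The optimised structure has C5-C2 of length 2.37 Å at the saddle point and C1-C5 at 1.34 Å at the saddle. The guess of 2.30 Å for C5-C2 is 0.07 Å shorter than the calculated value. Beside it we can set the outer pictures, which give a C1-C5 separation of 1.32 Å at the path's start, C1-C5 at 1.49 Å at the path's end and C5-C2 at 1.52 Å at the path's end.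

Now we turn to the energies, where gas-phase free energy (Grimme's treatment of low modes, 298 K, 1 atm) is meant, measured from the minimum at the start of the path. The energies and geometries rest on a neural network potential, OrbMol v2. How high is the climb? For this closure the calculation shows a barrier of 2.5 kcal/mol. The blind guess of 6.0 kcal/mol for the barrier lies 3.5 kcal/mol over the calculated value. Last comes a reaction energy that comes to -36.1 kcal/mol from one end of the path to the other. One initial conformer lies behind the barrier. The potential aims to copy ωB97M-V/def2-TZVPD.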